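`c1([N+]([O-])=O)ccc(C(=O)C(=C)C[N:9]2CCC(Cc3ccccc3)CC2)cc1.[Br:6][CH2:2]C=C`

One bond has to form, N9-C2, and one has to break, C2-Br6, and we put the drawing up beside them: `c1([N+]([O-])=O)ccc(C(=O)C(=C)C[N:9]2CCC(Cc3ccccc3)CC2)cc1.[Br:6][CH2:2]C=C>>C=C[CH2:2][N@+:9]1(CC(=C)C(=O)c2ccc([N+](=O)[O-])cc2)CC[C@H](Cc2ccccc2)CC1.[Br-:6]`. What happens here is an SN2 attack on an alkyl halide by a tertiary amine.

Let us go round the reacting atoms with care. The substrate holds a six-membered ring with one nitrogen, and a benzyl group sits on the ring carbon opposite that nitrogen. That ring nitrogen is N9. Beyond its two ring carbons, N9 carries a methylene group, and this methylene is joined to an alkene carbon that also bears a ketone carbonyl. The ketone's other neighbour is an aryl ring with a nitro group. C2 is a methylene group too, and it carries Br6 and a vinyl group. In the product, N9 has four carbon neighbours and a formal positive charge, and Br6 stands alone as bromide.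

What is open? We want to know how long the two bonds are at the saddle point, and what bond orders they carry there. Do N9, C2 and Br6 stand in a line? Which partner gives up electrons? And how high is the barrier?

For scale, we note C2-Br6 measuring 1.96 Å at the reactant end of the path and N9-C2 measuring 1.52 Å at the product end. Against these, the computation finds an N9-C2 separation of 2.00 Å and C2-Br6 at 2.57 Å at the transition state.

Now to how far each bond has changed: bond orders (Wiberg) and charges are those of GFN2-xTB. In the calculation we find N9-C2 with a bond order of 0.36 in the transition structure, and beside it C2-Br6 with a bond order of 0.43.

How close to a line are the three atoms? The computed structure shows N9-C2-Br6 at 161° at the transition state.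

Now the electrons. The substrate has given up charge at the transition state, and the allyl bromide has taken up charge at the saddle point.

That leaves the height on our board.

Energies and coordinates rest on the neural network potential OrbMol v2.

For the energy, barriers start from the two partners' complex, in gas-phase free energy (1 atm, 298 K, low modes treated after Grimme), if nothing else is said. The step comes out with a 30.5 kcal/mol barrier. The path started from one initial conformer. The potential stands in for ωB97M-V with def2-TZVPD.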